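`[cH:5]1c(n(n[c:4]1[C:2](=[O:1])[N:3]1[CH2:7]C([CH2:6]1)(n1c2c(nc1)c(N)nc(n2)C)C)C)CN1CCN(CC1)C1CCCCCC1`

The rings are a purine, an azetidine, a pyrazole, a piperazine and a cycloheptane, joined in a chain. A ring nitrogen of the purine is bonded to the quaternary carbon of the azetidine, which also carries a methyl group. The azetidine nitrogen N3 is bonded to the carbonyl carbon C2, and C2 is bonded to C4 of the pyrazole. A methylene group links the pyrazole to the piperazine, whose far nitrogen carries the cycloheptane.

`[cH:5]1c(n(n[c:4]1[C:2](=[O:1])[N:3]1[CH2:7]C([CH2:6]1)(n1c2c(nc1)c(N)nc(n2)C)C)C)CN1CCN(CC1)C1CCCCCC1`

The moving part is C2-N3. The step is a rotation about the carbon-nitrogen bond in a tertiary amide. At N3 sit the ring methylenes C6 and C7, and at C2 sit O1 and C4. The energies and coordinates were computed with the neural network potential OrbMol v2.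

The forecaster began with the azetidine, reasoning that ring strain opened the outer angles at N3 and left that nitrogen a weaker donor to the carbonyl than in an open dialkyl amide. The pyrazole on C2 was taken to compete for the same carbonyl, weakening the C2-N3 link further. With nothing around the isolated molecule to favour a charge-separated form, a moderate barrier seemed likely. At the top the forecaster pictured the azetidine ring roughly perpendicular to the carbonyl plane, with N3 pyramidal and the pyrazole still coplanar with the carbonyl, recovering part of what the amide had lost. C6 and C7 looked almost equivalent, and the turn essentially swapped them. The large groups pointed away from the carbonyl across the ring, and the forecaster therefore judged that the ends would differ very little in energy. C2-N3 was also expected to stretch on the way to the top as its partial double bond was lost.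

Counting starts at the first minimum, in gas-phase electronic energy, save where noted. The calculation shows a 13.8 kcal/mol barrier in electronic energy. The barrier is that of a single initial conformer. On the barrier in electronic energy the forecaster named 14.0 kcal/mol, which is 0.2 kcal/mol too high. The step also carries a barrier of 14.5 kcal/mol in free energy at 298 K, low modes after Grimme. At the outset C2-N3 is 1.37 Å, at the top 1.44 Å, at the finish 1.37 Å. The forecast of 1.43 Å for the axis at the saddle point came out 0.01 Å too short. C2-O1 stays at 1.21 Å throughout. C2-C4 goes from 1.49 Å at the outset to 1.47 Å at the top and to 1.49 Å at the finish. The departure from flat about C2-C4 moves from about 10° at the outset to about 0° at the top and to about 20° at the finish. The total of the bond angles around N3 reads about 320° at the top, against 347° at the outset and 346° at the finish. At the top both groups on N3 lean toward O1, one on each face of the carbonyl plane. The torsion O1-C2-N3-C7 is about -20° at the outset, 53° at the top and about 145° at the finish. At the top the torsion angle O1-C2-N3-C6 comes to -49°; it is about -150° at the outset and about 15° at the finish. Just one of the two ways over the top was computed. The side of O1 is held by C7 at the outset and by C6 at the finish. C7 and C6 are alike in the drawing, so any gap between the ends comes from the shape of the rest. The second minimum sits 3.2 kcal/mol above the first in electronic energy. In free energy at 298 K the end lies at 2.7 kcal/mol against the start. Alongside stands a return barrier of 10.6 kcal/mol in electronic energy. For end minus start in electronic energy the forecast stood at 0.1 kcal/mol, 3.1 kcal/mol too low. The potential imitates ωB97M-V/def2-TZVPD.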